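Let us put the step on the board and look at it together: `c1ccc(Cl)c(C2c3c4CC[N:4](CCC[CH2:7][Br:3])Cc4sc3-n3c(nnc3C)[C@@H](C)N=2)c1>>C1[CH2:7][N+:4]2(CC1)Cc1c(c3C(=N[C@@H](c4n(-c3s1)c(C)nn4)C)c1ccccc1Cl)CC2.[Br-:3]`. The forecaster pictured a neutral reactant separating into a cation and an anion. It reasoned that nothing in the gas phase would ease those developing charges, and it judged this the main burden on the barrier. What happens here is a ring closure in which an amine displaces bromide from its own chain. On the left of our drawing N4 carries a chain of four carbons, and the terminal carbon C7 bears Br3. On the right N4 is bonded to C7 and carries a positive charge, and bromide stands apart. So two bonds change: N4-C7 forms and C7-Br3 breaks.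

The forecaster expected several features to lower the barrier. It judged N4 a fairly basic amine and C7 an easily reached primary carbon, and it judged bromide a good leaving group. It reasoned that the four-carbon tether would allow a reasonably good approach. It expected a bent attack at some cost to the barrier, since N4, C7 and Br3 could not line up perfectly. The forecaster concluded that these opposing influences would fix the height of the barrier. The forecaster reasoned that C7-Br3 would have to stretch in the gas phase until the separating ions could attract each other. It expected this stretch to come before the top of the barrier. It expected N4-C7 in the transition state to be fairly short and somewhat longer than the final bond.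

With that on the board, we turn to the calculation. Both geometries and energies were computed with OrbMol v2 (a neural network potential). Gas-phase electronic energy is meant, counted from the minimum at the start of the path.

How high is the climb, then? For this step we find a 26.0 kcal/mol barrier. The blind forecast of 24.0 kcal/mol for the barrier turned out 2.0 kcal/mol too low. Next to it we write a reaction energy of -0.6 kcal/mol from the first minimum to the last, the products lying together as an ion pair. The barrier rests on one starting conformer.

Now the geometry, beginning with the bond that breaks. The calculation places C7-Br3 at 1.95 Å at the reactant end. Beside it we write C7-Br3 at 2.52 Å in the transition state. The forecast of 2.55 Å for C7-Br3 proved 0.03 Å too long.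

GFN2-xTB supplied the bond orders, of Wiberg's kind. On the board we set a bond order of 0.53 for C7-Br3 in the transition structure beside a bond order of 0.35 for N4-C7.

Now we come to the bond that forms. The computed structure shows N4-C7 of length 1.51 Å at the end of the path. Right next to it goes N4-C7 at 1.98 Å in the transition state. The forecast of 2.05 Å for N4-C7 lay 0.07 Å too long. The potential approximates ωB97M-V/def2-TZVPD.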